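Let us put both partners on the board and read them as drawn. The first is `CC(=O)[CH:9]=[N+:5]=[N-:7]`. Its carbon C9 carries one hydrogen and an acetyl group, and it is joined to N5, which has the formal positive charge; the terminal N7 has the formal negative charge. The second partner is `CS(=O)(=O)/[CH:4]=[CH:8]/C`. Here C4 carries the methylsulfonyl group, C8 carries a methyl group, and the two substituents are drawn trans across the double bond.

The product is `CC(=O)[C@H:9]1[N:5]=[N:7][C@H:8](C)[C@H:4]1S(C)(=O)=O`. We see a ring of five atoms, running C9, N5, N7, C8, C4 and back to C9. Two bonds form: C9-C4 is a new bond, and N7-C8 is a new bond. C4-C8 drops to a single bond. C9-N5 drops to a single bond as well. So the acetyl-bearing carbon ends up next to the sulfonyl-bearing carbon, and the terminal nitrogen ends up on the methyl-bearing carbon.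

What do we want to know? Where on the path does the transition state lie? How long are the two new bonds there, and has one of them come further than the other? And how high is the barrier?

We need two conventions. On energies: unless something else is named, an energy here is an electronic energy at B3LYP-D3(BJ)/def2-SVP in the gas phase, and a barrier is counted from the complex of the two partners. On bonding: by bond order is meant the Wiberg bond order in the IAO basis, by charge the IAO charge.

Now we walk along the path from the reactant end, keeping our eyes on the two gaps that close the ring, the one at the acetyl carbon and the one at the terminal nitrogen. We stop at the top of the profile, and in the calculation, 45% into the stretch of the path in which the bonds change, the electronic energy at B3LYP-D3(BJ)/def2-SVP in the gas phase stands at 22.1 kcal/mol above the complex of the two partners; C9-C4 is 2.28 Å long (bond order 0.35), N7-C8 is 2.12 Å long (0.37). On the location of the saddle point, the transition state comes at 45% of the stretch of the path in which the bonds change, and judged by how far the bond changes have come, the transition state is early. Which of the two new bonds has come further there? The computed bond orders say that at the transition state, N7-C8 and C9-C4 are about equally far along. As for the shape of the whole event, along the path the bonds change in one stage.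

Next we go past the top, toward the ring, and look again at the same two distances and at the energy. The computed path shows that 73% into the stretch of the path in which the bonds change, the electronic energy at B3LYP-D3(BJ)/def2-SVP in the gas phase stands at 11.1 kcal/mol above the complex of the two partners; C9-C4 is 1.97 Å long (bond order 0.72), N7-C8 is 1.81 Å long (0.73).

That leaves the height. The path's own top corresponds to a 22.1 kcal/mol barrier in electronic energy above the complex of the two partners at B3LYP-D3(BJ)/def2-SVP in the gas phase. A single-point energy on the same geometries yields a 25.5 kcal/mol barrier in electronic energy above the complex of the two partners at ωB97M-V/def2-TZVP//B3LYP-D3(BJ)/def2-SVP in the gas phase.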